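`N#C[C:6]#[N+:1][O-:2].C/[CH:5]=[CH:8]\C#N>>C[C@@H:5]1[C:6](C#N)=[N:1][O:2][C@@H:8]1C#N`

`N#C[C:6]#[N+:1][O-:2].CO/[CH:8]=[CH:5]\C>>CO[C@H:8]1[O:2][N:1]=[C:6](C#N)[C@H:5]1C`

Read from left to right, both reactions drawn here are of one class: each is a 1,3-dipolar cycloaddition of a nitrile oxide to an alkene.

In the cyano member and the methoxy member alike, the same nitrile oxide reacts: C6 bears a cyano group and is joined by a triple bond to N1, which carries a formal positive charge, and N1 is singly bonded to O2, which carries a formal negative charge. The alkene partner also has features common to both reactions: a double bond C5-C8, with a methyl group and a hydrogen on C5. In both reactions two bonds form, C6-C5 and O2-C8, and no drawn bond breaks. C5-C8 drops to a single bond, and C6-N1, drawn triple in the nitrile oxide, is drawn double in the product. The one group that is changed stands on C8, an atom that gains a bond: a cyano group, attached through its carbon, in the cyano member, and a methoxy group, attached through its oxygen, in the methoxy member. Each product is a five-membered ring, an isoxazoline, with oxygen and nitrogen side by side. Its ring runs C5, C6, N1, O2, C8; the cyano group stays on C6, the methyl group on C5 and the changed group on C8.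

A barrier means, for both members, the height above the separated molecules; the energies in both media rest on the geometries optimised in the gas phase; gaps of 1.0 kcal/mol or less are left uncalled; the kind of energy and the level stay the same throughout: electronic energy, at B3LYP-D3(BJ)/def2-SVP.

In the gas phase one finds a barrier of 11.8 kcal/mol for the cyano member and of 4.2 kcal/mol for the methoxy member, a gap of 7.6 kcal/mol with the methoxy member as the lower.

In a conductor-like polarizable continuum model of acetonitrile the calculation gives 12.4 kcal/mol for the cyano member and 4.9 kcal/mol for the methoxy member; the methoxy member's is the lower by 7.5 kcal/mol.

Set against the gas phase, the conductor-like model of acetonitrile moves the cyano member's barrier by +0.6 kcal/mol and the methoxy member's by +0.7 kcal/mol; the methoxy member's barrier less the cyano member's makes a gap of -7.6 kcal/mol before the change and of -7.5 kcal/mol after, a move of 0.1 kcal/mol.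

Across 781 counted pairs of 884 reactions in this class, the median size of a barrier's move is 1.6 kcal/mol, that of a gap's move 0.3 kcal/mol; 0.7 kcal/mol or less is the move of eight gaps in ten; 445 of the pairs have a gap that is called in the gas phase: in the conductor-like model of acetonitrile the order is kept in 388 of these, turned round in 1 and too close to call in 56; this pair is one of those counted.

Turning to a further pair of the class, take the gap in the gas phase as the estimate of the gap in the conductor-like model of acetonitrile, usually to within 0.7 kcal/mol; the barriers themselves move at least twice as far: 1.6 kcal/mol in the median against 0.3 kcal/mol; how true the continuum model is lies outside these numbers.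

This pair's own move of the gap, 0.1 kcal/mol, lies within the 0.7 kcal/mol that covers eight cases of ten; the order of the two holds, with the methoxy member the lower in the gas phase as in the conductor-like model of acetonitrile.

How often such an estimate holds was counted on some computed cases of the class; for further cases it may hold less often.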